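In the reaction `N#Cc1ccc([CH2:5][CH2:1][O:9][CH:7]=[O:3])cc1>>N#Cc1ccc([CH:5]=[CH2:1])cc1.[O:9]=[CH:7][OH:3]`, the bond H5-O3 forms. The bonds H5-C5 and C1-O9 break. The step drawn here, read from left to right, is an ester pyrolysis (syn elimination of an acid from a carboxylic or carbonic ester).

The reactant is a formate ester built on a two-carbon chain. That chain starts at the benzene ring with C5, the benzylic carbon, and continues to C1, which carries the ester oxygen O9. O9 is joined to the formyl carbon C7, and C7 bears one hydrogen and the carbonyl oxygen O3. C5 and C1 each bear two hydrogens; H5 is one of the pair on C5. A cyano group stands on the benzene ring, para to the chain. The cyano group and the benzene ring take part in none of the bond changes, and neither does the hydrogen on C7.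

The hydrogen H5 passes from C5 to the carbonyl oxygen O3. The C1-O9 bond breaks, and this separates the ester group from the chain. Three further bonds change their order: C5-C1 rises to a double bond, O9-C7 rises to a double bond, and C7-O3 drops to a single bond. At the saddle point the reacting atoms form a ring of six atoms, running H5, C5, C1, O9, C7, O3 and back to H5.

One molecule gives two. The new alkene is a vinyl group on the cyanophenyl ring, with one hydrogen left on C5 and two on C1. The other product is formic acid, in which O3 now bears the former H5 and O9 is the carbonyl oxygen.

Barriers from the reactant at its lowest located minimum, in electronic energy, in the gas phase, on geometries optimised at B3LYP-D3(BJ)/def2-SVP. This step's barrier reads 44.8 kcal/mol at B3LYP-D3(BJ)/def2-SVP and 44.8 kcal/mol at B3LYP-D3(BJ)/def2-TZVP, a move by 0.0 kcal/mol. For that change the class's median is -1.1 kcal/mol over 151 steps computed alike; eight of ten lie between -1.7 kcal/mol and 0.0 kcal/mol; this step lies at the upper edge of that span. A next step of this class computed alike: its barrier at B3LYP-D3(BJ)/def2-SVP plus the class's median, give or take 1.1 kcal/mol, is what to expect at B3LYP-D3(BJ)/def2-TZVP: it held in eight of ten or more of these steps. On this step itself 44.8 kcal/mol with the median added gives 43.7 kcal/mol, 1.1 kcal/mol from the 44.8 kcal/mol at B3LYP-D3(BJ)/def2-TZVP: within that allowance; with nothing added the two barriers lie 0.0 kcal/mol apart; this step is itself among the 151 steps counted.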